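`C/[N:6]=[N+:5](\C)[N-:2]C(=O)C(F)(F)F.C1C[CH:4]=[CH:9]O1>>C[N:6]1[N:5](C)[N:2](C(=O)C(F)(F)F)[C@@H:9]2OCC[C@H:4]12`

`C/[N:6]=[N+:5](\C)[N-:2]C1CC1.C1C[CH:4]=[CH:9]O1>>C[N:6]1[N:5](C)[N:2](C2CC2)[C@@H:9]2OCC[C@H:4]12`

One class holds both reactions shown: taken from left to right as drawn, either one is a 1,3-dipolar cycloaddition of an azimine to an alkene.

The single change between the two structures lies on N2: the trifluoroacetyl member carries a trifluoroacetyl group on this nitrogen, the cyclopropyl member a cyclopropyl group. On the left-hand side of each reaction stand two molecules. One is the azimine, an open chain of three nitrogen atoms, N6, N5 and N2, in which N6 and N5 are joined by a double bond, N5 bears a positive formal charge and N2 a negative one, and a methyl group sits on each of N6 and N5. The other is a five-membered ring of four carbon atoms and one oxygen atom, with a double bond between C4 and C9; C9 is the ring carbon bonded to oxygen. On the right-hand side of each reaction stands one molecule, with two five-membered rings that share C4 and C9: the oxygen ring and a new ring of N6, N5, N2, C9 and C4. For both members two bonds form, N6-C4 and N2-C9. N6-N5 drops to a single bond, C4-C9 drops to a single bond, and the formal charges on N5 and N2 are gone. In the trifluoroacetyl member the group is bonded to N2 through its carbonyl carbon, in the cyclopropyl member through a ring carbon. On both sides of each reaction the group sits directly on N2, an atom of the new N2-C9 bond.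

Lower means more negative or less positive, and a lower member is named only where the two differ by more than 1.0 kcal/mol; the same structures, optimised at B3LYP-D3(BJ)/def2-SVP, are used for both kinds of energy, and the harmonic frequencies come from that level; for both members the reaction energy is taken between the separate, relaxed molecules of the two sides, right-hand side less left-hand side; the four reaction energies are computed at B3LYP-D3(BJ)/def2-SVP for the gas phase; a molecule's zero-point-corrected energy takes in, beside the electronic energy, the energy that its harmonic vibrations keep at absolute zero. In electronic energy the reaction energy of the trifluoroacetyl member is -43.4 kcal/mol and that of the cyclopropyl member -38.2 kcal/mol; the two differ by 5.2 kcal/mol, with the trifluoroacetyl member the lower. In the zero-point-corrected energy the trifluoroacetyl member shows a reaction energy of -39.0 kcal/mol, the cyclopropyl member one of -33.9 kcal/mol; the trifluoroacetyl member's reaction energy is the lower of the two, by 5.1 kcal/mol. The cyclopropyl member's reaction energy less the trifluoroacetyl member's equals the energy of an exchange on paper, in which the cyclopropyl member's reaction runs forwards and the trifluoroacetyl member's backwards. The shifts from electronic energy to the zero-point-corrected energy are +4.4 kcal/mol (the trifluoroacetyl member) and +4.3 kcal/mol (the cyclopropyl member); with its sign, the difference is +5.2 kcal/mol before and +5.1 kcal/mol after the change, 0.1 kcal/mol apart. For 289 pairs from 214 reactions of the class, this change of the kind of energy shifts a reaction energy by 4.7 kcal/mol and the difference within a pair by 0.2 kcal/mol, median sizes; in eight pairs out of ten the difference changes by at most 0.5 kcal/mol; for the 224 pairs that can be ranked in electronic energy, the ranking in the zero-point-corrected energy is the same in 217, reversed in none and too close to call in 7; this pair is part of that count. In the case of one more pair from this class, the difference in the zero-point-corrected energy can be put equal to the one in electronic energy, a rule that is off by 0.5 kcal/mol or less eight times out of ten; the ranking is kept in 217 of 224 ranked pairs; the 0.2 kcal/mol of a difference compares with 4.7 kcal/mol for a reaction energy on its own: at least double; the counts compare one setting with the other and give no verdict on the harmonic treatment. Carried over unchanged, this pair's difference would be off by 0.1 kcal/mol, within the 0.5 kcal/mol allowed; the ranking is the same both times: the trifluoroacetyl member lies lower in electronic energy and in the zero-point-corrected energy.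

How often such an estimate holds was counted on some computed cases of the class; for further cases it may hold less often.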